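`CS[C:3](=[S:2])[O:5][C@@:9]1(C2OCCO2)CC[CH2:1]1`

A: Start at C9. It is a carbon of a four-membered ring, and it bears the five-membered dioxolane ring and O5. C1 sits next to it in the same ring and carries H1. O5 joins C9 to C3, and C3 bears S2 as a double-bonded sulfur, along with a second sulfur that carries a methyl group.

B: And what does the step do to all that?

A: The step runs `CS[C:3](=[S:2])[O:5][C@@:9]1(C2OCCO2)CC[CH2:1]1>>CS[C:3]([SH:2])=[O:5].C1COC([C:9]2=[CH:1]CC2)O1`.

A: As drawn, from left to right, this step is a Chugaev elimination.

B: Which bonds change?

A: H1-S2 forms, while H1-C1 and C9-O5 break. C1-C9 rises to a double bond, O5-C3 rises to a double bond, and C3-S2 drops to a single bond. At the transition state the reacting atoms form a ring of six atoms.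

B: What would one expect from the structures alone?

A: The forecaster reasoned that a tertiary C9 would support developing positive character, and it thought that this would ease the barrier. It thought that a new double bond inside a four-membered ring would push the barrier back up. For the whole step, the forecaster judged that the traded bonds would roughly balance and leave the step slightly uphill. It expected the new ring double bond to push the energy further uphill.

B: How high is the climb, and counted from where?

A: The setting, unless another is named: electronic energy, ωB97M-V/def2-TZVP//B3LYP-D3(BJ)/def2-SVP, the gas phase, with a barrier measured from the reactant at its lowest located minimum. The calculation finds a 40.1 kcal/mol barrier at ωB97M-V/def2-TZVP//B3LYP-D3(BJ)/def2-SVP in the gas phase, in electronic energy, above the reactant at its lowest located minimum.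

A: The blind forecast of 35.0 kcal/mol for the barrier in electronic energy above the reactant at its lowest located minimum at ωB97M-V/def2-TZVP//B3LYP-D3(BJ)/def2-SVP in the gas phase was 5.1 kcal/mol too low.

B: And from the minimum that the path itself starts on?

A: That count comes to a 40.1 kcal/mol barrier at ωB97M-V/def2-TZVP//B3LYP-D3(BJ)/def2-SVP in the gas phase, in electronic energy, above the minimum at the reactant end of the path.

B: What do other levels say on the same structures?

A: Level after level on the same structures (the saddle point and the minima on both sides, from B3LYP-D3(BJ)/def2-SVP), the barrier in electronic energy above the reactant at its lowest located minimum in the gas phase reads 33.2 kcal/mol at B3LYP-D3(BJ)/def2-SVP, 34.9 kcal/mol at B3LYP/6-31G(d), 41.1 kcal/mol at M06-2X/def2-TZVP, 39.5 kcal/mol at ωB97X-D/def2-SVP and 40.1 kcal/mol at ωB97M-V/def2-TZVP.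

B: How far does each sit from the level of the geometries?

A: With B3LYP-D3(BJ)/def2-SVP as the reference, B3LYP/6-31G(d)//B3LYP-D3(BJ)/def2-SVP gives a barrier, counted from the reactant at its lowest located minimum, that is 1.7 kcal/mol higher, in electronic energy in the gas phase. Next, with B3LYP-D3(BJ)/def2-SVP as the reference, M06-2X/def2-TZVP//B3LYP-D3(BJ)/def2-SVP gives a barrier, counted from the reactant at its lowest located minimum, that is 7.9 kcal/mol higher, in electronic energy in the gas phase. Then, with B3LYP-D3(BJ)/def2-SVP as the reference, ωB97X-D/def2-SVP//B3LYP-D3(BJ)/def2-SVP gives a barrier, counted from the reactant at its lowest located minimum, that is 6.3 kcal/mol higher, in electronic energy in the gas phase.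

B: And with a polar continuum around the molecule?

A: At B3LYP-D3(BJ)/def2-SVP, in electronic energy, a conductor-like polarizable continuum model of acetonitrile in place of the gas phase lowers the barrier, counted from the reactant at its lowest located minimum, by 1.1 kcal/mol. Likewise, at B3LYP-D3(BJ)/def2-SVP, in electronic energy, the SMD (solvation model based on density) continuum model of acetonitrile in place of the gas phase lowers the barrier, counted from the reactant at its lowest located minimum, by 1.1 kcal/mol.

B: And the nonpolar medium?

A: At B3LYP-D3(BJ)/def2-SVP, in electronic energy, a conductor-like polarizable continuum model of toluene in place of the gas phase moves the barrier, counted from the reactant at its lowest located minimum, by 0.6 kcal/mol: the two values count as about the same. Likewise, at B3LYP-D3(BJ)/def2-SVP, in electronic energy, the SMD (solvation model based on density) continuum model of toluene in place of the gas phase moves the barrier, counted from the reactant at its lowest located minimum, by 0.6 kcal/mol: the two values count as about the same.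

B: Where does the step lead?

A: The path has a reaction energy of 8.8 kcal/mol at ωB97M-V/def2-TZVP//B3LYP-D3(BJ)/def2-SVP in the gas phase, in electronic energy, between the minima at the two ends of the path. It also has a reaction energy of 7.4 kcal/mol at B3LYP-D3(BJ)/def2-SVP in the gas phase, in electronic energy, between the minima at the two ends of the path. The products show a reaction energy of 16.0 kcal/mol at ωB97M-V/def2-TZVP//B3LYP-D3(BJ)/def2-SVP in the gas phase, in electronic energy, between the separate, relaxed molecules of the two sides.

A: For the end of the step, the blind forecast of 7.0 kcal/mol for the reaction energy in electronic energy between the separate, relaxed molecules of the two sides at ωB97M-V/def2-TZVP//B3LYP-D3(BJ)/def2-SVP in the gas phase was 9.0 kcal/mol too low.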